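`CC[C@@H:4](C(F)(F)F)[C:7](=O)[CH:8]=[N+:9]=[N-:1]`

The carbon C4 carries a hydrogen, an ethyl group and a trifluoromethyl group, and it is bonded to the carbonyl carbon C7. On the other side of C7 stands C8, which bears one hydrogen and the diazo group, with N9 attached to C8 and N1 at the end of the chain. The reaction as drawn is `CC[C@@H:4](C(F)(F)F)[C:7](=O)[CH:8]=[N+:9]=[N-:1]>>CC[C@@H:4](C(F)(F)F)[CH:8]=[C:7]=O.[N:9]#[N:1]`. As drawn, from left to right, this step is a Wolff rearrangement. Reading the two sides against each other, the C8-N9 bond breaks, and N9 and N1 leave as dinitrogen. The C4-C7 bond breaks as well, and a new C4-C8 bond forms. C7 keeps its oxygen, C7-C8 rises to a double bond, and N1-N9 rises to a triple bond.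

The saddle point of this step and the minima on both sides were optimised at B3LYP-D3(BJ)/def2-SVP in the gas phase. Two further levels, B3LYP/6-31G(d) and M06-2X/6-31G(d), are single points on those structures. How high is the barrier at the level of the geometry? What does each change of level do to that number?

Unless something else is named, an energy here is an electronic energy at B3LYP-D3(BJ)/def2-SVP in the gas phase, and a barrier is counted from the reactant at its lowest located minimum. In electronic energy in the gas phase, the change from B3LYP-D3(BJ)/def2-SVP to B3LYP/6-31G(d)//B3LYP-D3(BJ)/def2-SVP lowers the barrier, counted from the reactant at its lowest located minimum, by 3.1 kcal/mol. Next in line, in electronic energy in the gas phase, the change from B3LYP-D3(BJ)/def2-SVP to M06-2X/6-31G(d)//B3LYP-D3(BJ)/def2-SVP lowers the barrier, counted from the reactant at its lowest located minimum, by 3.5 kcal/mol. For the barriers themselves, keeping the structures of the saddle point and of the minima on both sides as B3LYP-D3(BJ)/def2-SVP gave them, the barrier in electronic energy above the reactant at its lowest located minimum in the gas phase is 44.4 kcal/mol at B3LYP-D3(BJ)/def2-SVP, 41.3 kcal/mol at B3LYP/6-31G(d) and 40.9 kcal/mol at M06-2X/6-31G(d).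

The two sides of the step can also be set against each other directly, with dinitrogen and the organic product counted apart. For this comparison, the calculation arrives at a reaction energy in electronic energy between the separate, relaxed molecules of the two sides at B3LYP-D3(BJ)/def2-SVP in the gas phase that comes to -23.2 kcal/mol. The second value is a reaction energy in electronic energy between the separate, relaxed molecules of the two sides at B3LYP/6-31G(d)//B3LYP-D3(BJ)/def2-SVP in the gas phase that comes to -27.7 kcal/mol. The third value is a reaction energy in electronic energy between the separate, relaxed molecules of the two sides at M06-2X/6-31G(d)//B3LYP-D3(BJ)/def2-SVP in the gas phase that comes to -29.3 kcal/mol.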